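`C[CH2:6][OH:8].C[C@@H](c1ccc(Br)cc1)[CH:3]=[O:1]`

H6-C3 forms, H8-O1 forms, H6-C6 breaks and O8-H8 breaks in the reaction as drawn, `C[CH2:6][OH:8].C[C@@H](c1ccc(Br)cc1)[CH:3]=[O:1]>>C[CH:6]=[O:8].C[C@@H](c1ccc(Br)cc1)[CH2:3][OH:1]`. On the left stand the alcohol `C[CH2:6][OH:8]` and the aldehyde `C[C@H]([CH:3]=[O:1])c1ccc(Br)cc1`. H6 leaves C6 for C3, and H8 leaves O8 for O1. C6-O8 rises to a double bond and C3-O1 drops to a single bond, which turns the alcohol into `CC=O` and the aldehyde into `C[C@H]([CH2:3][OH:1])c1ccc(Br)cc1`. The aldehyde carbon C3 hangs on a carbon that also bears a methyl group and a bromophenyl ring, and that carbon takes no part in the bond changes as drawn.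

The step drawn here, read from left to right, is an uncatalysed transfer of two hydrogens from an alcohol to a carbonyl group.

A chemist planning around this step wants one number. How high is the barrier, and what does that number become when the kind of energy changes? And what becomes of it when the geometries stay and the method changes?

Energies are given in electronic energy at ωB97M-V/def2-TZVP//B3LYP-D3(BJ)/def2-SVP in the gas phase and a barrier is counted from the separated molecules, unless something else is named. For this saddle point the calculation gives a barrier that comes to 27.2 kcal/mol above the separated molecules, in electronic energy at ωB97M-V/def2-TZVP//B3LYP-D3(BJ)/def2-SVP in the gas phase.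

Zero-point energy is the first correction, and with it the step has a barrier that comes to 24.5 kcal/mol above the separated molecules, in electronic energy with zero-point energy at ωB97M-V/def2-TZVP//B3LYP-D3(BJ)/def2-SVP in the gas phase. Enthalpy comes next, with a barrier that comes to 23.7 kcal/mol above the separated molecules, in enthalpy at ωB97M-V/def2-TZVP//B3LYP-D3(BJ)/def2-SVP in the gas phase. Then comes free energy, where the step shows a barrier that comes to 37.3 kcal/mol above the separated molecules, in free energy (harmonic, 1 atm) at ωB97M-V/def2-TZVP//B3LYP-D3(BJ)/def2-SVP in the gas phase.

The treatment of low modes after Grimme gives each vibration an entropy between that of a harmonic oscillator and that of a free rotor, closer to the rotor the softer the vibration, while zero-point energy and enthalpy stay harmonic. With that treatment the step has a barrier that comes to 37.8 kcal/mol above the separated molecules, in free energy (low modes after Grimme, 1 atm) at ωB97M-V/def2-TZVP//B3LYP-D3(BJ)/def2-SVP in the gas phase.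

The standard state is the last choice. In the harmonic treatment, the other standard state leaves a barrier that comes to 35.4 kcal/mol above the separated molecules, in free energy (harmonic, 1 M) at ωB97M-V/def2-TZVP//B3LYP-D3(BJ)/def2-SVP in the gas phase. With the low modes treated after Grimme, it leaves a barrier that comes to 35.9 kcal/mol above the separated molecules, in free energy (low modes after Grimme, 1 M) at ωB97M-V/def2-TZVP//B3LYP-D3(BJ)/def2-SVP in the gas phase.

Now back to electronic energy, with the same structures and other methods. The barrier in electronic energy above the separated molecules in the gas phase, always with the saddle point and the minima on both sides as optimised at B3LYP-D3(BJ)/def2-SVP, comes to 18.0 kcal/mol at B3LYP-D3(BJ)/def2-SVP, 23.5 kcal/mol at B3LYP-D3(BJ)/def2-TZVP, 24.6 kcal/mol at M06-2X/6-31G(d), 15.9 kcal/mol at PBE0-D3(BJ)/def2-SVP and 27.2 kcal/mol at ωB97M-V/def2-TZVP. Taking the level of the geometries as the reference, from B3LYP-D3(BJ)/def2-SVP to B3LYP-D3(BJ)/def2-TZVP//B3LYP-D3(BJ)/def2-SVP the barrier, counted from the separated molecules, rises by 5.5 kcal/mol; both barriers are in electronic energy in the gas phase. The same reference serves for the next comparison: from B3LYP-D3(BJ)/def2-SVP to M06-2X/6-31G(d)//B3LYP-D3(BJ)/def2-SVP the barrier, counted from the separated molecules, rises by 6.6 kcal/mol; both barriers are in electronic energy in the gas phase. For the remaining level, from B3LYP-D3(BJ)/def2-SVP to PBE0-D3(BJ)/def2-SVP//B3LYP-D3(BJ)/def2-SVP the barrier, counted from the separated molecules, falls by 2.1 kcal/mol; both barriers are in electronic energy in the gas phase.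

Where does the step lead once both hydrogens have moved?

The step ends with a -3.7 kcal/mol reaction energy between the minima at the two ends of the path, in electronic energy at ωB97M-V/def2-TZVP//B3LYP-D3(BJ)/def2-SVP in the gas phase. The level of the geometries gives a -4.4 kcal/mol reaction energy between the minima at the two ends of the path, in electronic energy at B3LYP-D3(BJ)/def2-SVP in the gas phase.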